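How much does the barrier to opening a small sulfur ring care about the group on its double bond? Here are the two cases, the 4-methoxyphenyl member, `COc1ccc([C:5]2=[CH:9][S:6][C@@H:4]2C)cc1>>COc1ccc(/[C:5]([CH:9]=[S:6])=[CH:4]\C)cc1`, and the trifluoroacetyl member, `C[C@@H:4]1[S:6][CH:9]=[C:5]1C(=O)C(F)(F)F>>C/[CH:4]=[C:5](\C(=O)C(F)(F)F)[CH:9]=[S:6]`. Each reactant is a four-membered ring holding one sulfur atom and one carbon-carbon double bond.

Reading the drawings, S6-C4 breaks. In the same step, C5-C4 rises to a double bond, C9-C5 drops to a single bond, and S6-C9 rises to a double bond. The ring becomes an open chain with sulfur at one end and the methyl group at the other. The varied group sits on C5 in both reactants and stays there in both products. C5 is no end of the breaking bond, but it stands right next to C4, which is one end of it. The methyl group on C4 and the rest of the skeleton are the same in both members.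

That leaves three practical questions. Does the swap on C5 shift the barrier at all? Does S6-C4 stretch to the same length in the two transition states? Does the open chain end up at the same energy relative to its ring?

Take the barrier now. The setting, unless another is named: electronic energy, ωB97M-V/def2-TZVP//B3LYP-D3(BJ)/def2-SVP, the gas phase, with a barrier measured from the reactant at its lowest located minimum. For this pair, from the 4-methoxyphenyl member to the trifluoroacetyl member the barrier in electronic energy above the reactant at its lowest located minimum at ωB97M-V/def2-TZVP//B3LYP-D3(BJ)/def2-SVP in the gas phase goes down by 1.2 kcal/mol, from 27.7 kcal/mol to 26.5 kcal/mol.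

Next come the two transition states, and the bond to look at there is the one that breaks. S6-C4 at the transition state of the 4-methoxyphenyl member, 2.47 Å, is shorter than that bond at the transition state of the trifluoroacetyl member, 2.53 Å. As for the position of the saddle point along the path, the transition state is central in both members.

Then there is the far end of the step, where each ring has opened to its chain. The reaction energy in electronic energy between the reactant and the product, each at its lowest located minimum at ωB97M-V/def2-TZVP//B3LYP-D3(BJ)/def2-SVP in the gas phase for the 4-methoxyphenyl member, -0.1 kcal/mol, is lower than that for the trifluoroacetyl member, 6.3 kcal/mol.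

Last, the same two barriers can be read from the method behind the geometries. There, the barrier in electronic energy above the reactant at its lowest located minimum at B3LYP-D3(BJ)/def2-SVP in the gas phase for the 4-methoxyphenyl member, 22.3 kcal/mol, is higher than that for the trifluoroacetyl member, 20.3 kcal/mol.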